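Which bonds have to be made and broken in `C[O:3][C:1](C)(O)[C:6](C)(C)[OH:5]>>C[O:3][C:6](C)(C)[C:1](C)(O)[OH:5]`, and what barrier does the step carry? This step is classed by the bonds that change in it: two carbon-oxygen bonds form and two carbon-oxygen bonds break; the other members are steps that start from one molecule, taken from two public data sets and computed anew, that share this pattern. Of a structure only the changing bonds, and which of them have an atom in common, decide on membership; 9 non-hydrogen atoms is the largest member's size. C1-O5 and C6-O3 form, while C1-O3 and C6-O5 break. The reactant is an open-chain, uncharged molecule in which C1 and C6 are neighbouring carbons joined by a single bond. C1 carries a methyl group, a hydroxyl group and a methoxy group, whose oxygen is O3. C6 carries two methyl groups and a hydroxyl group, whose oxygen is O5. Of these two carbons, C1 bears two oxygen atoms and C6 bears one, and neither bears a hydrogen. O3 links C1 to a methyl group, and O5 links C6 to a hydrogen. The product is again an open chain: the new C6-O3 bond puts the methoxy group on C6 beside its two methyl groups, and the new C1-O5 bond gives C1 a second hydroxyl group beside its methyl group. At the saddle point the reacting atoms C1, O3, C6 and O5 form a ring of four atoms. The two barriers told here count from the minimum at the reactant end of the path; in this class one molecule passes through the saddle point; all at B3LYP-D3(BJ)/def2-SVP in the gas phase, the geometries and harmonic frequencies too. To the electronic barrier is added the change in zero-point energy, the energy that a molecule's vibrations keep even at absolute zero. With zero-point energy the barrier of this step reads 74.8 kcal/mol, in electronic energy 78.5 kcal/mol: they differ by the correction, -3.7 kcal/mol. Four in five of 127 counted steps of the class show a correction from -4.2 kcal/mol to -2.8 kcal/mol, median -3.4 kcal/mol; this step's correction lies inside that range. The rule to carry over: electronic barrier less 3.4 kcal/mol gives the barrier with zero-point energy, within 0.8 kcal/mol for at least four in five counted steps. Here: 78.5 kcal/mol less 3.4 kcal/mol leaves 75.1 kcal/mol, against 74.8 kcal/mol computed: 0.3 kcal/mol apart, inside the margin.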